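Start with what the drawing shows. The reactant `C[CH:2]([NH2:9])C(C)(O)[C:6](=[O:8])O` carries an amino group on C2, and C2 also holds a methyl group and the hydrogen H2. Next to C2 sits a quaternary carbon bearing a methyl group and a hydroxyl group, and that carbon in turn holds the carboxylic acid, whose carbon is C6 and whose carbonyl oxygen is O8. The product `[H]/[N:9]=[C:2](\C)C(C)(O)[CH:6](O)[OH:8]` is an imine at C2 with a carbon at C6 that now carries two hydroxyl groups and a hydrogen. With labels the whole change is `CC(O)([C:6](O)=[O:8])[CH:2](C)[NH2:9]>>[H]/[N:9]=[C:2](\C)C(C)(O)[CH:6](O)[OH:8]`.

Reading the two drawings against each other, two hydrogens move. H2 leaves C2 and ends on C6, which means that C2-H2 breaks and C6-H2 forms. H9 leaves the nitrogen and ends on the carbonyl oxygen, which means that N9-H9 breaks and O8-H9 forms. C2-N9 rises to a double bond, and C6-O8 drops to a single bond. The reacting atoms close a ring of six atoms at the transition state.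

Three things are open. Where on the path does the top of the hill lie? How high is it? Do the two hydrogens travel at once, or one after the other?

Two conventions are needed for the walk along the path. For the bonds, by bond order is meant the Wiberg bond order in the IAO basis, by charge the IAO charge. For the energies, what follows is electronic energy at B3LYP-D3(BJ)/def2-SVP in the gas phase wherever nothing else is named, with each barrier counted from the minimum at the reactant end of the path.

The place to look in the molecule is H2, caught between its two carbons, and beside it H9 between nitrogen and oxygen. The calculation gives this view of the four bonds: at 25% of the stretch of the path in which the bonds change the electronic energy at B3LYP-D3(BJ)/def2-SVP in the gas phase is 69.8 kcal/mol above the minimum at the reactant end of the path, with C6-H2 at 1.40 Å (bond order 0.51), O8-H9 at 1.69 Å (0.13), C2-H2 at 1.76 Å (0.27), N9-H9 at 1.05 Å (0.76).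

How close is that to the summit? According to the calculation, the transition state comes at 26% of the stretch of the path in which the bonds change. The height of the hill comes out as a barrier of 70.0 kcal/mol in electronic energy above the minimum at the reactant end of the path at B3LYP-D3(BJ)/def2-SVP in the gas phase. Energies on the same geometries with the second method give a barrier of 72.5 kcal/mol in electronic energy above the minimum at the reactant end of the path at ωB97M-V/def2-TZVP//B3LYP-D3(BJ)/def2-SVP in the gas phase.

Beyond the summit the hydrogen to watch is H9, with its distances to N9 and to O8, while H2 can be checked against C6. In the calculation, at 50% of the stretch of the path in which the bonds change the electronic energy at B3LYP-D3(BJ)/def2-SVP in the gas phase is 50.1 kcal/mol above the minimum at the reactant end of the path, with C6-H2 at 1.14 Å (bond order 0.88), O8-H9 at 1.13 Å (0.57), C2-H2 at 2.15 Å (0.02), N9-H9 at 1.43 Å (0.30).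

That leaves the question of sequence between the two hydrogens. For the hydrogen on carbon against the hydrogen on nitrogen, along the path N9-H9 lags behind C2-H2. On the receiving side, along the path C6-H2 changes before O8-H9. And for the two bonds to H9 themselves, along the path N9-H9 and O8-H9 change together.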